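Let us begin at the whiteboard with the ring of reacting atoms at the saddle point of `Cl[C:1]([CH:4]=[CH2:6])=[CH2:2].COC(=O)C[CH:3]=[O:9]>>COC(=O)C[C@@H:3]1[CH2:2][C:1](Cl)=[CH:4][CH2:6][O:9]1`: six atoms, C2, C1, C4, C6, O9 and C3, and the saddle point is exo. The step drawn here, read from left to right, is a hetero-Diels-Alder reaction of a diene with a heterodienophile. We read the partners from their drawings. In `[CH2:6]=[CH:4][C:1](=[CH2:2])Cl`, C1 carries the chlorine and the methylene end C2, and C4 joins C1 to the other methylene end, C6. In `COC(=O)C[CH:3]=[O:9]`, C3 is the aldehyde carbon, double-bonded to O9, and a methylene group links C3 to the ester group. Two bonds form, C2-C3 and C6-O9. In the drawn product `COC(=O)C[C@@H:3]1[CH2:2][C:1](Cl)=[CH:4][CH2:6][O:9]1`, C1-C4 rises to a double bond. C2-C1 drops to a single bond, C4-C6 drops to a single bond, and C3-O9 drops to a single bond.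

We keep one set of structures on the board: the saddle point and the minima on both sides stand as optimised at B3LYP-D3(BJ)/def2-SVP, and every other level we take up is a single point on those geometries. How high is the barrier at the geometry's own level? What is the reaction energy? And how far does each number differ from level to level?

What follows is electronic energy at B3LYP-D3(BJ)/def2-SVP in the gas phase, with each barrier counted from the separated molecules, wherever nothing else is named. For the climb, the calculation has a 15.6 kcal/mol barrier at B3LYP-D3(BJ)/def2-SVP in the gas phase, in electronic energy, above the separated molecules. Across the whole step we write down a -29.9 kcal/mol reaction energy at B3LYP-D3(BJ)/def2-SVP in the gas phase, in electronic energy, between the separate, relaxed molecules of the two sides.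

Now we keep the basis set and take away the dispersion term. On the same geometries we now note a 23.7 kcal/mol barrier at B3LYP/def2-SVP//B3LYP-D3(BJ)/def2-SVP in the gas phase, in electronic energy, above the separated molecules. Set beside the geometry's own level, at B3LYP-D3(BJ)/def2-SVP, in electronic energy, the D3(BJ) dispersion term lowers the barrier, counted from the separated molecules, by 8.1 kcal/mol. For the two ends of the step we note a -23.6 kcal/mol reaction energy at B3LYP/def2-SVP//B3LYP-D3(BJ)/def2-SVP in the gas phase, in electronic energy, between the separate, relaxed molecules of the two sides.

Next we change the basis set and leave the dispersion term off. On those geometries the board now carries a 22.9 kcal/mol barrier at B3LYP/6-31G(d)//B3LYP-D3(BJ)/def2-SVP in the gas phase, in electronic energy, above the separated molecules. In electronic energy in the gas phase, the change from B3LYP-D3(BJ)/def2-SVP to B3LYP/6-31G(d)//B3LYP-D3(BJ)/def2-SVP raises the barrier, counted from the separated molecules, by 7.3 kcal/mol. Its entry for the two ends is a -23.9 kcal/mol reaction energy at B3LYP/6-31G(d)//B3LYP-D3(BJ)/def2-SVP in the gas phase, in electronic energy, between the separate, relaxed molecules of the two sides.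

We stay with that basis set and turn to another functional. On the board now goes an 18.2 kcal/mol barrier at M06-2X/6-31G(d)//B3LYP-D3(BJ)/def2-SVP in the gas phase, in electronic energy, above the separated molecules. In electronic energy in the gas phase, the change from B3LYP-D3(BJ)/def2-SVP to M06-2X/6-31G(d)//B3LYP-D3(BJ)/def2-SVP raises the barrier, counted from the separated molecules, by 2.6 kcal/mol. Beside it we write a -35.9 kcal/mol reaction energy at M06-2X/6-31G(d)//B3LYP-D3(BJ)/def2-SVP in the gas phase, in electronic energy, between the separate, relaxed molecules of the two sides.

One more functional remains, and with it we go back to the basis set of the geometry. The climb now reads as a 19.3 kcal/mol barrier at ωB97X-D/def2-SVP//B3LYP-D3(BJ)/def2-SVP in the gas phase, in electronic energy, above the separated molecules. For the two ends we have a -35.2 kcal/mol reaction energy at ωB97X-D/def2-SVP//B3LYP-D3(BJ)/def2-SVP in the gas phase, in electronic energy, between the separate, relaxed molecules of the two sides. Set against the geometry's own level once again, in electronic energy in the gas phase, the change from B3LYP-D3(BJ)/def2-SVP to ωB97X-D/def2-SVP//B3LYP-D3(BJ)/def2-SVP raises the barrier, counted from the separated molecules, by 3.7 kcal/mol.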